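In `CS[CH:1]=[C:2]=O.C1C[CH:3]=[CH:7]O1>>CS[C@@H:1]1[C:2](=O)[C@H:7]2OCC[C@@H:3]12`, two bonds have to be made, C1-C3 and C2-C7, and two double bonds, C1-C2 and C7-C3, drop to single bonds.

As drawn, from left to right, this step is a [2+2] cycloaddition of a ketene with an alkene to a cyclobutanone.

What is the ketene here? Its chain of double bonds runs from C1 through C2 to the oxygen. C2 bears that oxygen and C1, and nothing else. C1 bears one hydrogen and a methylthio group, whose sulfur links it to a methyl carbon.

What is the alkene? It is a five-membered ring of one oxygen and four carbons, and its double bond, C7-C3, lies inside the ring. C7 bears one hydrogen and the ring oxygen. C3 bears one hydrogen and a ring methylene group, and a second methylene group links that one to the oxygen.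

Which atom of the ketene bonds to which atom of the alkene? C1, the carbon with the sulfur, forms its new bond to C3, the alkene carbon with the methylene group. C2, the carbon with the oxygen, forms its new bond to C7, the alkene carbon with the ring oxygen. The carbon-oxygen double bond at C2 stays as drawn.

What is new in the product? A four-membered ring of C1, C2, C7 and C3 now stands fused to the five-membered ring, and the two rings share C7-C3. C2 is a ketone carbon inside the new ring. C1 bears sulfur, hydrogen, C2 and C3. C7 and C3 each bear one hydrogen and keep their bonds to the old ring. C1, C7 and C3 are drawn as stereocentres.

Counted from the separated molecules; in this class two molecules meet at the saddle point; all at B3LYP-D3(BJ)/def2-SVP in the gas phase, the geometries and harmonic frequencies too. Vibrations keep half a quantum each even at absolute zero: the zero-point energy; its change on the way to the saddle point goes into the barrier. This reaction's barrier: 17.8 kcal/mol in electronic energy, 18.9 kcal/mol with zero-point energy; the correction is +1.1 kcal/mol. Four in five of 86 counted reactions of the class show a correction from +0.9 kcal/mol to +1.9 kcal/mol, median +1.4 kcal/mol. What to try on a further reaction of the class: add 1.4 kcal/mol, allow a margin of 0.5 kcal/mol; at least four cases in five stayed inside that. For this reaction the sum is 19.2 kcal/mol, the computed barrier 18.9 kcal/mol: a gap of 0.3 kcal/mol, inside the margin.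

How often such an estimate holds was counted on some computed cases of the class; for further cases it may hold less often.

B3LYP-D3(BJ)/def2-SVP puts this step's electronic barrier too low: on the same geometries ωB97M-V/def2-TZVP gives 25.9 kcal/mol.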